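`CC(=O)OC[C:8](=[O:4])[CH2:1][Si:9](C)(C)C>>CC(=O)OC[C:8]([O:4][Si:9](C)(C)C)=[CH2:1]`

`C[Si:9](C)(C)[CH2:1][C:8](C1CC1)=[O:4]>>C[Si:9](C)(C)[O:4][C:8](C1CC1)=[CH2:1]`

Read from left to right, both reactions drawn here are of one class: each is a 1,3-shift of a silyl group from carbon to oxygen.

What stays the same in both reactions is the working end of the molecule: a trimethylsilyl group, with Si9 as its silicon, sits on the methylene carbon C1, and C1 is joined to the ketone carbon C8, which carries the carbonyl oxygen O4. Each starting material is a ketone with silicon on the carbon next to the carbonyl. In both, Si9-O4 forms and Si9-C1 breaks, and the silyl group ends up on O4 of the same molecule. In the same step, C1-C8 rises to a double bond and C8-O4 drops to a single bond.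

One group differs, and it is the group on C8. The acetoxymethyl member carries a methylene bearing an acetate ester. The cyclopropyl member carries a three-membered carbon ring. Either group is bonded directly to C8, the atom shared by C1-C8 and C8-O4, and its own bond to C8 stays intact. Each product is a silyl enol ether: C1 is now a terminal methylene double-bonded to C8, and C8 holds the silylated oxygen O4 and the untouched group.

Every barrier below is an electronic energy in the gas phase; at 1.0 kcal/mol or less a gap counts as too close to call; no structure is optimised anew for either level: the geometries are those of B3LYP-D3(BJ)/def2-SVP; the two barriers have the same kind of zero: the reactant at its lowest located minimum.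

For the acetoxymethyl member the barrier at B3LYP-D3(BJ)/def2-SVP is 38.0 kcal/mol, for the cyclopropyl member it is 34.1 kcal/mol; between the two lies a gap of 3.9 kcal/mol, the cyclopropyl member being the lower.

At ωB97M-V/def2-TZVP one finds a barrier of 33.7 kcal/mol for the acetoxymethyl member and of 30.6 kcal/mol for the cyclopropyl member, a gap of 3.1 kcal/mol with the cyclopropyl member as the lower.

Between B3LYP-D3(BJ)/def2-SVP and ωB97M-V/def2-TZVP the two barriers move by -4.3 kcal/mol (the acetoxymethyl member) and -3.5 kcal/mol (the cyclopropyl member); taken as the cyclopropyl member's barrier less the acetoxymethyl member's, the gap is -3.9 kcal/mol at B3LYP-D3(BJ)/def2-SVP and -3.1 kcal/mol at ωB97M-V/def2-TZVP, a move of 0.8 kcal/mol.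

Across 196 counted pairs of 185 reactions in this class, 3.4 kcal/mol is the median size of a barrier's move and 0.4 kcal/mol that of a gap's; eight of ten gaps move by 0.8 kcal/mol or less; of the 127 pairs whose gap is called at B3LYP-D3(BJ)/def2-SVP, the order at ωB97M-V/def2-TZVP is the same in 117, the reverse in none and too close to call in 10; this pair is one of those counted.

When a further pair of the class is taken up, take the gap at B3LYP-D3(BJ)/def2-SVP as the estimate of the gap at ωB97M-V/def2-TZVP, usually to within 0.8 kcal/mol; against a gap's 0.4 kcal/mol, a barrier's own median move is 3.4 kcal/mol: twice as much or more; these numbers are on the change of level alone, not on how true either level is.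

Worked on this pair: a move of 0.8 kcal/mol, within the allowance of 0.8 kcal/mol; and the order stands: the lower barrier is the cyclopropyl member's at B3LYP-D3(BJ)/def2-SVP and at ωB97M-V/def2-TZVP.

How often such an estimate holds was counted on some computed cases of the class; for further cases it may hold less often.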